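`C/[CH:2]=[CH:5]/[CH:4]=[CH2:3].C=CC(=O)[CH:7]=[CH2:8]`

What does swapping the methyl group on C2 of the diene for a trifluoromethyl group do to this ring-forming reaction?

Start with the ring of six reacting atoms: C2, C5, C4 and C3 come from the diene, C7 and C8 from its partner. Two bonds form in this ring, C3-C8 and C2-C7. C4-C5 rises to a double bond, while C3-C4, C5-C2 and C8-C7 drop to single bonds.

The two dienes are `C/[CH:2]=[CH:5]/[CH:4]=[CH2:3]` and `FC(F)(F)/[CH:2]=[CH:5]/[CH:4]=[CH2:3]`, and both meet the partner `C=CC(=O)[CH:7]=[CH2:8]`. The varied group sits directly on C2, an atom that gains a bond, C2-C7. C3, at the other end of the diene, gains the other new bond, C3-C8.

That leaves three questions. What does the swap do to the barrier? What becomes of C2-C7 at the transition state? What becomes of C3-C8?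

One convention comes before the energies: barriers are counted from the separated molecules; unless something else is named they are given in electronic energy, in the gas phase, at ωB97M-V/def2-TZVP//B3LYP-D3(BJ)/def2-SVP. Each member's transition state is the exo one; the endo paths are not compared here. In the calculation, going from the methyl member to the trifluoromethyl member raises the barrier in electronic energy above the separated molecules at ωB97M-V/def2-TZVP//B3LYP-D3(BJ)/def2-SVP in the gas phase by 1.1 kcal/mol, from 15.2 kcal/mol to 16.3 kcal/mol.

Now to the two transition states, where the charges are IAO charges and the bond orders are of Wiberg's kind, in the IAO basis, at B3LYP-D3(BJ)/def2-SVP. Start with C2-C7, the new bond at the carbon that carries the varied group. In the optimised structures, C2-C7 at the transition state of the methyl member, 2.66 Å, is longer than that bond at the transition state of the trifluoromethyl member, 2.54 Å. And at the other end of the diene? There the two members are about the same in the C3-C8 distance, the charge on C3 and the charge on C8, all at the transition state.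

Within each member, which new bond has come further? At the transition state of the methyl member, C3-C8 is further along than C2-C7, and at the transition state of the trifluoromethyl member, C2-C7 is less advanced than C3-C8. As for the position along the path, the transition state is early in both members.

Next come the charges on the two atoms of the bond at the varied group. The charge on C2 at the transition state of the methyl member, -0.08 e, is more positive than that at the transition state of the trifluoromethyl member, -0.19 e, and the charge on C7 at the transition state of the methyl member, -0.21 e, is more negative than that at the transition state of the trifluoromethyl member, -0.18 e.

Where does each step end? The products are `C=CC(=O)[C@@H]1CCC=C[C@H]1C` and `C=CC(=O)[C@H]1CCC=C[C@@H]1C(F)(F)F`. For these two, the reaction energy in electronic energy between the separate, relaxed molecules of the two sides at ωB97M-V/def2-TZVP//B3LYP-D3(BJ)/def2-SVP in the gas phase for the trifluoromethyl member, -48.3 kcal/mol, is lower than that for the methyl member, -45.6 kcal/mol.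

A second pair of barriers completes the energies: the barrier in electronic energy above the separated molecules at B3LYP-D3(BJ)/def2-SVP in the gas phase for the methyl member, 7.8 kcal/mol, and that for the trifluoromethyl member, 8.2 kcal/mol, are about the same.

Does the C2-C7 distance at the transition state go along with the barrier in this pair?

In this pair the lower barrier in electronic energy above the separated molecules at ωB97M-V/def2-TZVP//B3LYP-D3(BJ)/def2-SVP in the gas phase goes with the longer C2-C7 distance at the transition state.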